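The forecaster's first thought on seeing `n1(Cc2ccccc2)ccc2c1[n:7]cnc2OC1CCNCC1.c1cc(ccc1F)[CH2:3][Br:1]>>n1(ccc2c1[n+:7]([CH2:3]c1ccc(F)cc1)cnc2OC1CCNCC1)Cc1ccccc1.[Br-:1]` was that two neutral partners would become a cation and a bromide anion. As drawn, the step is an SN2 attack on an alkyl halide by a pyridine-type nitrogen. The structures as drawn fix what must change: N7-C3 forms and C3-Br1 breaks. In the product N7 carries a formal positive charge, and the bromine is a bromide anion.

What would such a step cost? The forecaster reasoned that the separation of charge would have to be paid for almost entirely within the two partners. The forecaster expected that payment to be the main contribution to the barrier. What might lower it? The forecaster judged the benzylic carbon a good substitution centre and bromide a good leaving group. The benzene ring was thought to conjugate with the nearly planar carbon at the transition state. The forecaster argued that the fused pyrrole nitrogen and the alkoxy group would push electron density into the pyrimidine ring and enrich the nucleophile. The forecaster assumed that the resulting cation would be well delocalised. What might work against it? The forecaster expected some stabilising contacts between the partners to be partly lost at the saddle point.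

And what of the two changing bonds? The forecaster reasoned that C3-Br1 should be strongly stretched at the saddle point. The forecaster argued that N7-C3 should be somewhat long, since the benzylic centre would tolerate a more cationic arrangement. The forecaster concluded with one figure for the barrier and one for each bond.

Each of those figures now needs a number to stand against. OrbMol v2 (a neural network potential) yielded both geometries and energies. The scale is gas-phase electronic energy, from the two partners' complex, save where noted. How high is the climb? The calculation arrives at a barrier that comes to 36.0 kcal/mol. The blind guess of 24.0 kcal/mol for the barrier lies 12.0 kcal/mol under the calculated value. The path was traced from one initial conformer.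

Next, the forming bond. A finished bond gives the reference, and the computed structure supplies N7-C3 at 1.48 Å at the product end. The saddle point has N7-C3 measuring 1.93 Å in the transition structure. The forecast of 2.10 Å for N7-C3 is 0.17 Å longer than the calculated value.

How far have the two bonds changed at that point? A length alone leaves this open, and a second measure is needed. Bond orders (Wiberg) and charges were taken from GFN2-xTB. The saddle point carries N7-C3 with a bond order of 0.38 at the transition state and C3-Br1 with a bond order of 0.44.

One length remains to be asked about, that of the breaking bond. Its reference is C3-Br1 at 1.96 Å at the reactant end. The optimised saddle point then shows C3-Br1 measuring 2.63 Å at the saddle point. The forecast of 2.50 Å for C3-Br1 is 0.13 Å shorter than the calculated value. The potential aims to copy ωB97M-V in def2-TZVPD.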